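Look at which groups sit on the reacting atoms in this reaction: `O=c1o[cH:4][cH:6][cH:2][c:1]1F.C[Si](C)(C)[C:7]#[CH:8]>>C[Si](C)(C)[C:7]1=[CH:8][C@H:4]2OC(=O)[C@:1]1(F)[CH:2]=[CH:6]2`. The step drawn here, read from left to right, is a Diels-Alder reaction of a 2-pyrone with an alkyne.

What does C1 carry? A fluorine atom, and its ring neighbour on one side is the carbonyl carbon of the ring ester. And C4? A hydrogen atom, with the ring oxygen as its neighbour. You can see at once that the two ends of the pyrone's reacting stretch differ: C4 has a hydrogen, C1 has none. Between them stand C2 and C6, each with one hydrogen. Count round the pyrone and you find a ring of six atoms: C1, C2, C6, C4, the ring oxygen and the carbonyl carbon.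

Now the partner. Its triple bond joins C7 and C8. C7 carries the trimethylsilyl group, and C8 carries a hydrogen atom.

Which end meets which? Read the labels across the arrow: C7, the carbon with the silyl group, is joined to C1, the carbon with the fluorine, and the new bond is C1-C7. C8 is joined to C4, and the new bond is C4-C8. Two bonds form. Within the pyrone, C1-C2 drops to a single bond, and C6-C4 drops to a single bond as well. C2-C6 rises to a double bond. In the partner, C7-C8 drops to a double bond.

What is new in the product? A six-membered carbon ring, C1, C2, C6, C4, C8 and C7, spanned by the ester as a bridge between C4 and C1. C1 now bears the fluorine, the carbonyl carbon, C2 and C7, and C4 bears its hydrogen, the ring oxygen, C6 and C8.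

Geometries from B3LYP-D3(BJ)/def2-SVP; on them electronic energies in the gas phase, barriers from the separated molecules. -0.3 kcal/mol: by so much this step's barrier moves from M06-2X/def2-TZVP, 19.6 kcal/mol, to ωB97M-V/def2-TZVP, 19.3 kcal/mol. Over 30 steps of the class, computed alike, that change has a median of -0.6 kcal/mol; its middle eight tenths run from -1.0 kcal/mol to -0.2 kcal/mol: this step lies inside that span. Add the class's median to a barrier at M06-2X/def2-TZVP: in eight of ten or more of these steps the sum lay within 0.4 kcal/mol of the barrier at ωB97M-V/def2-TZVP; on a next step of the class allow for as much. For this step the sum is 19.0 kcal/mol and the barrier at ωB97M-V/def2-TZVP 19.3 kcal/mol: 0.3 kcal/mol apart, within the allowance; with nothing added the two barriers lie 0.3 kcal/mol apart; this step is one of the 30 steps counted.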